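Look at the groups around the reacting atoms in `[CH:2]#[N+:3][S-:6].CC[CH:4]=[C:1](C)C>>CC[C@H:4]1[S:6][N:3]=[CH:2][C:1]1(C)C`. The step drawn here, read from left to right, is a 1,3-dipolar cycloaddition of a nitrile sulfide to an alkene. What do you see on the left? The nitrile sulfide, `[CH:2]#[N+:3][S-:6]`, is a three-atom chain: C2 carries one hydrogen and a triple bond to N3, N3 carries a formal positive charge, and the terminal S6 carries a formal negative charge. The alkene, `CC[CH:4]=[C:1](C)C`, has its double bond between C1 and C4: C1 bears two methyl groups, and C4 bears one hydrogen and an ethyl group. Which bonds change? C2-C1 forms and S6-C4 forms, C1-C4 drops to a single bond, and C2-N3 is a double bond on the right. What do you get? The product, `CC[C@H:4]1[S:6][N:3]=[CH:2][C:1]1(C)C`, is a five-membered ring with no formal charges, and C4 is a stereocentre as drawn. The level is B3LYP-D3(BJ)/def2-SVP throughout, and the kind of energy is electronic; the structures are the gas-phase ones throughout, and a solvent model is laid on them in single-point calculations; as its zero a barrier has the separated molecules. This step has a barrier of 6.0 kcal/mol in the gas phase and one of 7.1 kcal/mol in a conductor-like polarizable continuum model of toluene, and the shift is +1.1 kcal/mol. Across the 570 steps counted in this class, the shift of the barrier has +1.4 kcal/mol as its median and +0.9 kcal/mol to +2.3 kcal/mol as the span of eight in ten; this step, itself counted, lies within that span. With a further step of the class in view, the class's rule gives that step's barrier in the conductor-like model of toluene as the one in the gas phase plus 1.4 kcal/mol, plus or minus 0.9 kcal/mol (so far does the span reach from its median); such a margin leaves the continuum model's own error aside; at 0.9 kcal/mol the margin is over half of the median's 1.4 kcal/mol: the rule says which way the barrier shifts rather than how far. Taking this step as the case, 6.0 kcal/mol plus 1.4 kcal/mol is 7.4 kcal/mol; the calculation in the conductor-like model of toluene gives 7.1 kcal/mol, and that leaves 0.3 kcal/mol, inside the margin; had nothing been added, 1.1 kcal/mol would lie between the two.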